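`Fc1ccccc1/[N:7]=[CH:5]/[O:6][c:8]1ccccc1`

Notes to self, for later. Start with what is drawn. N7 carries an ortho-fluorophenyl ring, so the fluorine sits on the ring carbon next to the one bonded to N7. N7 is double-bonded to C5, which carries one hydrogen and O6. O6 in turn carries a plain phenyl ring through its ipso carbon C8, and that ring has no other substituent. The step as drawn: `Fc1ccccc1/[N:7]=[CH:5]/[O:6][c:8]1ccccc1>>Fc1ccccc1[N:7]([CH:5]=[O:6])[c:8]1ccccc1`. As drawn, from left to right, this step is a Chapman rearrangement. C8-N7 forms and C8-O6 breaks. C5-N7 drops to a single bond and O6-C5 rises to a double bond.

From the structures one would expect N7 to act as the nucleophile at C8, with O6 as the leaving group. The forecaster reasoned that the phenyl ring would be a poor acceptor of the incoming lone pair with no activating group on it. The ortho fluorine should also draw electron density from N7 and should make it a weaker nucleophile. The forecaster judged that both effects would push the barrier up. On the sequence, the forecaster argued that the ring would have to accept the nucleophile before the leaving group could go. C8-N7 should therefore change before C8-O6. The forecaster pictured a single concerted shift. It reasoned that the geometry would force both bonds to be partly made and partly broken at one point. That should place the transition state centrally, on a path expected to run in one stage.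

Now the path itself. Unless something else is named, an energy here is an electronic energy at B3LYP-D3(BJ)/def2-SVP in the gas phase, and a barrier is counted from the minimum at the reactant end of the path. By bond order is meant the Wiberg bond order in the IAO basis.

Where does the transition state lie? The transition state comes at 43% of the stretch of the path in which the bonds change. Next, look at C8 with its two partners, N7 and O6: 51% into the stretch of the path in which the bonds change, the electronic energy at B3LYP-D3(BJ)/def2-SVP in the gas phase stands at 41.7 kcal/mol above the minimum at the reactant end of the path; C8-N7 is 1.85 Å long (bond order 0.58), C8-O6 is 1.87 Å long (0.39).

Do the two bonds change together or one after the other? At the transition state, C8-O6 and C8-N7 are about equally far along. The sequence: the blind forecast that C8-N7 would change before C8-O6 along the path stays open: the calculation does not settle it. The blind forecast that the transition state would be central holds: the two forming and breaking bonds have made 47% of their change in bond order at the transition state, on average: by that measure (under 40% early, over 60% late) it is central; where it lies on the way, in per cent of the stretch, is another measure.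

How high is the saddle point? The single-point calculation on the same geometry gives a 44.5 kcal/mol barrier in electronic energy above the minimum at the reactant end of the path at ωB97M-V/def2-TZVP//B3LYP-D3(BJ)/def2-SVP in the gas phase. The calculation that traced the path gives a 43.1 kcal/mol barrier in electronic energy above the minimum at the reactant end of the path at B3LYP-D3(BJ)/def2-SVP in the gas phase. The blind forecast of 40.0 kcal/mol for the barrier in electronic energy above the minimum at the reactant end of the path at B3LYP-D3(BJ)/def2-SVP in the gas phase lies 3.1 kcal/mol under the calculated value.

As for the shape of the whole profile, the blind forecast that the path would run in one stage holds: the path runs in one stage.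

Then C8-N7 and C8-O6 once more: 96% into the stretch of the path in which the bonds change, the electronic energy at B3LYP-D3(BJ)/def2-SVP in the gas phase stands at 4.6 kcal/mol above the minimum at the reactant end of the path; C8-N7 is 1.52 Å long (bond order 0.93), C8-O6 is 2.31 Å long (0.03).

The point at 96% of that stretch is not the path's end: its energy stands 21.7 kcal/mol above the minimum at the product end of the path. The calculation gives a reaction energy of -17.1 kcal/mol in electronic energy between the minima at the two ends of the path at B3LYP-D3(BJ)/def2-SVP in the gas phase.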